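In `[CH2:1]=[N+:2]=[N-:5].Fc1cc(F)cc(C[C:8]#[CH:9])c1>>Fc1cc(F)cc(C[C:8]2=[CH:9][N:5]=[N:2][CH2:1]2)c1`, C1 of the diazo partner carries two hydrogens and no other group, and N5 is the terminal nitrogen, bound only to N2. N2 bears a formal positive charge and N5 a formal negative one, while the product as drawn has no formal charges. The alkyne presents two neighbouring reacting carbons. C9 bears one hydrogen, and C8 bears a methylene group that links it to a benzene ring with two fluorine atoms, each meta to that link. The aromatic ring therefore stands one carbon away from C8, and neither fluorine sits on a reacting atom. Two bonds form, C1-C8 and N5-C9. C1-N2 drops to a single bond, and C8-C9, a triple bond on the left, is drawn as a double bond on the right. No bond to hydrogen breaks, and the methylene group stays on C8. C8 is joined to C1 and C9 to N5, so a five-membered ring closes in the product. The step drawn here, read from left to right, is a 1,3-dipolar cycloaddition of a diazo compound to an alkyne.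

At the saddle point, the reacting atoms C1, N2, N5, C9 and C8 form a ring of five atoms. This saddle point and the minima on both sides were optimised at B3LYP-D3(BJ)/def2-SVP, and each further level here is a single point on those geometries. How high is the barrier to bringing C1 towards C8 and N5 towards C9? How much energy separates the two sides of the step? And how far do these two numbers differ from one level to another?

The setting, unless another is named: electronic energy, B3LYP-D3(BJ)/def2-SVP, the gas phase; a barrier is measured from the separated molecules. For the climb to the saddle point, the calculation finds a 13.3 kcal/mol barrier at B3LYP-D3(BJ)/def2-SVP in the gas phase, in electronic energy, above the separated molecules. The overall step stands at a -54.7 kcal/mol reaction energy at B3LYP-D3(BJ)/def2-SVP in the gas phase, in electronic energy, between the separate, relaxed molecules of the two sides.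

Two further levels share their functional with the level of the geometry and differ from it in basis set. The one with the Pople-type basis set comes next, and it yields an 11.3 kcal/mol barrier at B3LYP-D3(BJ)/6-31G(d)//B3LYP-D3(BJ)/def2-SVP in the gas phase, in electronic energy, above the separated molecules. The same single point places the overall step at a -59.6 kcal/mol reaction energy at B3LYP-D3(BJ)/6-31G(d)//B3LYP-D3(BJ)/def2-SVP in the gas phase, in electronic energy, between the separate, relaxed molecules of the two sides. What is the shift in the barrier? Set against B3LYP-D3(BJ)/def2-SVP, B3LYP-D3(BJ)/6-31G(d)//B3LYP-D3(BJ)/def2-SVP lowers the barrier, counted from the separated molecules, by 2.0 kcal/mol, both in electronic energy in the gas phase.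

The remaining level of this family is B3LYP-D3(BJ)/def2-TZVP. Here the saddle point carries a 15.5 kcal/mol barrier at B3LYP-D3(BJ)/def2-TZVP//B3LYP-D3(BJ)/def2-SVP in the gas phase, in electronic energy, above the separated molecules. For the overall step, this single point provides a -49.9 kcal/mol reaction energy at B3LYP-D3(BJ)/def2-TZVP//B3LYP-D3(BJ)/def2-SVP in the gas phase, in electronic energy, between the separate, relaxed molecules of the two sides. The corresponding shift is a separate question: set against B3LYP-D3(BJ)/def2-SVP, B3LYP-D3(BJ)/def2-TZVP//B3LYP-D3(BJ)/def2-SVP raises the barrier, counted from the separated molecules, by 2.2 kcal/mol, both in electronic energy in the gas phase.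

The last level has another functional, and its basis set is the Pople-type one met above. On the same structures, the calculation arrives at a 14.7 kcal/mol barrier at M06-2X/6-31G(d)//B3LYP-D3(BJ)/def2-SVP in the gas phase, in electronic energy, above the separated molecules. The overall step comes to a -60.2 kcal/mol reaction energy at M06-2X/6-31G(d)//B3LYP-D3(BJ)/def2-SVP in the gas phase, in electronic energy, between the separate, relaxed molecules of the two sides. How far does this barrier lie from that of the geometry's own level? Set against B3LYP-D3(BJ)/def2-SVP, M06-2X/6-31G(d)//B3LYP-D3(BJ)/def2-SVP raises the barrier, counted from the separated molecules, by 1.4 kcal/mol, both in electronic energy in the gas phase.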